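`C[C:6]#[CH:9].FC(F)(F)c1cccc([S:4][OH:7])c1>>C/[CH:6]=[CH:9]/[S@:4](c1cccc(C(F)(F)F)c1)=[O:7]`

`C[C:6]#[CH:9].C1CC1[S:4][OH:7]>>C/[CH:6]=[CH:9]/[S@:4](C1CC1)=[O:7]`

Taken from left to right as drawn, each of the two reactions is a syn addition of a sulfenic acid to an alkyne over five centres, giving the vinyl sulfoxide.

The one change between the two structures is the group on S4: a 3-(trifluoromethyl)phenyl group in the 3-(trifluoromethyl)phenyl member, a cyclopropyl group in the cyclopropyl member. The left-hand side of each reaction holds two separate molecules. One is propyne, with C6 and C9 joined by a triple bond and C9 as the end carbon. The other is a sulfenic acid, in which S4 carries the varied group and O7, and O7 carries H7. The right-hand side holds one molecule, the vinyl sulfoxide. It has two bonds that the left-hand side lacks, C6-H7 and C9-S4, and O7-H7 is gone. C6-C9 is drawn as a double bond on the right, and the sulfur-oxygen link, drawn single on the left, is drawn double there. S4 is an atom whose bonds change, and the varied group sits directly on it on both sides, attached through a ring carbon in each member. That ring has three carbons in the cyclopropyl member. In the 3-(trifluoromethyl)phenyl member it is a six-membered benzene ring, with the trifluoromethyl group at the meta position, two ring bonds from the carbon on S4.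

The four reaction energies are computed at B3LYP-D3(BJ)/def2-SVP for the gas phase; one definition serves both members: right-hand side less left-hand side, taken between the separate, relaxed molecules of the two sides; which member has the lower, that is the more negative, reaction energy is said only for differences above 1.0 kcal/mol; the same structures, optimised at B3LYP-D3(BJ)/def2-SVP, are used for both kinds of energy, and the harmonic frequencies come from that level; a molecule's zero-point-corrected energy takes in, beside the electronic energy, the energy that its harmonic vibrations keep at absolute zero.

In electronic energy the reaction energy of the 3-(trifluoromethyl)phenyl member is -22.7 kcal/mol and that of the cyclopropyl member -26.3 kcal/mol; the cyclopropyl member's reaction energy is the lower of the two, by 3.6 kcal/mol.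

The 3-(trifluoromethyl)phenyl member has a reaction energy of -19.9 kcal/mol in the zero-point-corrected energy, the cyclopropyl member one of -23.4 kcal/mol: the cyclopropyl member is lower in reaction energy by 3.5 kcal/mol.

Subtracting the 3-(trifluoromethyl)phenyl member's reaction energy from the cyclopropyl member's gives the energy of a formal exchange: the cyclopropyl member's reaction forwards, the 3-(trifluoromethyl)phenyl member's backwards.

On going from electronic energy to the zero-point-corrected energy the reaction energy of the 3-(trifluoromethyl)phenyl member shifts by +2.8 kcal/mol, the one of the cyclopropyl member by +2.9 kcal/mol; the difference between the two changes by 0.1 kcal/mol, from -3.6 kcal/mol to -3.5 kcal/mol.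

In this class, where 279 pairs of 200 reactions are counted, the median shift of a reaction energy is 2.9 kcal/mol in size, the median change of a difference 0.1 kcal/mol; eight in ten differences change by 0.2 kcal/mol or less; ranking is possible in electronic energy for 191 pairs: in the zero-point-corrected energy the ranking comes out the same in 188, opposite in none, too close to call in 3; this pair was itself counted for the class.

If a pair is a new one of this class, the difference in electronic energy serves as the estimate in the zero-point-corrected energy, to within 0.2 kcal/mol eight times out of ten; in 188 of the 191 ranked pairs the lower member stays the same; a difference changes by 0.1 kcal/mol in the median, a reaction energy on its own shifts by 2.9 kcal/mol: at least twice as much; agreement between the two settings is counted; the accuracy of the harmonic treatment is a separate matter.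

The rule, applied to this pair, misses by 0.1 kcal/mol, within the 0.2 kcal/mol allowed; the cyclopropyl member stays the lower member, in electronic energy and in the zero-point-corrected energy.

How often such an estimate holds was counted on some computed cases of the class; for further cases it may hold less often.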